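At the reactant end of the path, before any bond has started to change, the atoms are connected as in the two reactants, the nitrone `CC/[CH:4]=[N+:7](/C)[O-:1]` and the alkyne `COB(OC)[C:3]#[CH:2]`. The reaction as drawn is `CC/[CH:4]=[N+:7](/C)[O-:1].COB(OC)[C:3]#[CH:2]>>CC[C@@H:4]1[N:7](C)[O:1][C:3](B(OC)OC)=[CH:2]1`. The step drawn here, read from left to right, is a 1,3-dipolar cycloaddition of a nitrone to an alkyne.

In the nitrone, C4 carries an ethyl group and one hydrogen and is doubly bonded to N7. N7 bears a methyl group and the formal positive charge, and it is singly bonded to O1, which bears the formal negative charge. C4, N7 and O1 thus make a chain of three atoms. In the alkyne, C2 and C3 are joined by a triple bond; C2 carries a hydrogen, and C3 carries a boron atom with two methoxy groups. On the right of the arrow stands `CC[C@H:4]1[CH:2]=[C:3](B(OC)OC)[O:1][N:7]1C`, with a five-membered ring of O1, N7, C4, C2 and C3. Two bonds form, C4-C2 and O1-C3. Each end of the chain goes to one alkyne carbon, so the boron group ends up on the ring carbon that is bonded to oxygen. C4-N7 drops to a single bond, and C2-C3 is a double bond in the drawn ring.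

What stays open is the course of the path: how the energy runs along it, where the transition state lies, and how the two new bonds relate in time. To follow those bonds, by bond order is meant the Wiberg bond order in the IAO basis, by charge the IAO charge. For the energies, what follows is electronic energy at B3LYP-D3(BJ)/def2-SVP in the gas phase, with each barrier counted from the complex of the two partners, wherever nothing else is named.

The atoms to watch are C4 and C2 on one side of the ring and O1 and C3 on the other. At 24% of the stretch of the path in which the bonds change, the electronic energy at B3LYP-D3(BJ)/def2-SVP in the gas phase is 14.9 kcal/mol above the complex of the two partners, with C4-C2 at 2.16 Å (bond order 0.28), O1-C3 at 2.46 Å (0.14).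

Where does the transition state lie? The transition state is reached at 33% of the stretch of the path in which the bonds change. The calculation finds a barrier that comes to 16.3 kcal/mol in electronic energy above the complex of the two partners at B3LYP-D3(BJ)/def2-SVP in the gas phase. Beside it stands a barrier that comes to 20.2 kcal/mol in electronic energy above the complex of the two partners at ωB97M-V/def2-TZVP//B3LYP-D3(BJ)/def2-SVP in the gas phase.

How far have the two forming bonds come at that saddle point? Early or late is judged here by the bond orders: on average the two forming bonds have come 33% of their way at the transition state (early under 40%, late over 60%), which makes it early; the place on the way, in per cent of the stretch, is a second measure. Which of the two has come further there? At the transition state, O1-C3 is less advanced than C4-C2.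

Do C4-C2 and O1-C3 change together or one after the other? Along the path C4-C2 changes before O1-C3. In figures, C4-C2 has made half of its change by 36% of the stretch of the path in which the bonds change, and O1-C3 has made half of its change by 65% of that stretch. Along the path the bonds change in one stage.

Then C4-C2 and O1-C3 are read once more, on the far side of the transition state. At 51% of the stretch of the path in which the bonds change, the electronic energy at B3LYP-D3(BJ)/def2-SVP in the gas phase is 11.6 kcal/mol above the complex of the two partners, with C4-C2 at 1.66 Å (bond order 0.79), O1-C3 at 2.25 Å (0.39). At 51% of that stretch the path is not yet at its end: the energy there lies 43.7 kcal/mol above the minimum at the product end of the path. The calculation assigns the step a reaction energy of -32.1 kcal/mol in electronic energy between the minima at the two ends of the path at B3LYP-D3(BJ)/def2-SVP in the gas phase.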